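The forecaster's first thought, looking at what we have drawn on the board, was that the two new carbon-carbon bonds should close in a single event, giving the five-membered ring of the product. Let us follow that line before we look at any computed value.

The forecaster reasoned that the cyano group spreads out the negative charge at its end of the ylide, and that the bare methylene end would keep the carbanionic character. The forecaster judged the alkene to be unactivated, since it thought the cyclopropyl group only a mild donor. From there it reasoned that a stabilised ylide meeting such an alkene would need a real push, so it expected a barrier of middling height.

On geometry, the forecaster argued that the bond to the terminal alkene carbon should be the more developed one at the saddle point, since it pictured that carbon as open and its ylide counterpart as flat and delocalised. The bond to the internal alkene carbon was expected to be the longer of the two, since the forecaster thought the cyclopropyl group could take up developing charge or radical character there. With those distances in mind and a strongly energy-releasing reaction assumed, the forecaster concluded that the transition state should be central.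

Now we name things properly: partner A is `[CH2-:6]/[N+:7](C)=[CH:5]\C#N`, which bears C5, C6 and N7, and partner B is `[CH2:1]=[CH:3]C1CC1`, which bears C1 and C3. As drawn, C5 carries the cyano group, C6 is the methylene end, N7 carries the methyl group, C1 is the terminal alkene carbon and C3 carries the cyclopropyl ring. The whole change on the board is `C/[N+:7]([CH2-:6])=[CH:5]/C#N.C1CC1[CH:3]=[CH2:1]>>C[N:7]1[CH2:6][C@H:3](C2CC2)[CH2:1][C@H:5]1C#N`.

We start with the geometry of the endo saddle point. The optimised structure has C5-C1 measuring 2.47 Å at the transition state. For this contact, the forecast of 2.22 Å for C5-C1 came out 0.25 Å too short. Across the ring we find C6-C3 measuring 2.28 Å. The forecast of 2.42 Å for C6-C3 came out 0.14 Å too long, which counts as a hit. But the guess that C5-C1 would be the more developed bond and C6-C3 the longer does not hold: the order is reversed. At the other end of the path the calculation shows C5-C1 measuring 1.55 Å at the product end of the path and C6-C3 measuring 1.56 Å.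

Next we ask what the climb costs, and we fix our convention: the level is ωB97M-V/def2-TZVP//B3LYP-D3(BJ)/def2-SVP in the gas phase and the energies are given in electronic energy, unless something else is named; a barrier is counted from the separated molecules. It helps to split the climb between the two molecules, and the 10.5 kcal/mol of electronic energy to distort partner A, the 6.8 kcal/mol of electronic energy to distort partner B and the electronic interaction energy of -15.9 kcal/mol between them add up to the barrier of 1.4 kcal/mol in electronic energy above the separated molecules at B3LYP-D3(BJ)/def2-SVP in the gas phase. With the refined energies we arrive at a barrier of 4.4 kcal/mol in electronic energy above the separated molecules at ωB97M-V/def2-TZVP//B3LYP-D3(BJ)/def2-SVP in the gas phase. On that height, the blind forecast of 14.0 kcal/mol for the barrier in electronic energy above the separated molecules at ωB97M-V/def2-TZVP//B3LYP-D3(BJ)/def2-SVP in the gas phase came out 9.6 kcal/mol too high. The ring closure itself comes with a -62.8 kcal/mol reaction energy in electronic energy between the separate, relaxed molecules of the two sides at ωB97M-V/def2-TZVP//B3LYP-D3(BJ)/def2-SVP in the gas phase.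

What remains is where along the way the saddle point lies, and for that we turn to bond orders; the bond orders are of Wiberg's kind, in the IAO basis, at B3LYP-D3(BJ)/def2-SVP. Bond by bond, C5-C1 has made 27% of its change in bond order at the transition state, and C6-C3 has made 33% of its change in bond order. Pooling them, on average the two forming bonds stand at 30% of their change in bond order. As to the place of the saddle point, the blind forecast that the transition state would be central does not hold: the saddle point is early.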